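`C[N+:7]([C-:6](c1ccccc1F)[CH:8]=[CH2:1])=[CH2:9]>>C[N:7]1[C:6](c2ccccc2F)=[CH:8][CH2:1][CH2:9]1`

`C[N+:7]([C-:6](C1CCC1)[CH:8]=[CH2:1])=[CH2:9]>>C[N:7]1[C:6](C2CCC2)=[CH:8][CH2:1][CH2:9]1`

Each of the two reactions drawn here, read from left to right, is a 1,5-electrocyclisation of a C-vinyl azomethine ylide.

Single change between the two structures: the group on C6, a 2-fluorophenyl ring in the 2-fluorophenyl member and a cyclobutyl ring in the cyclobutyl member. The rest of the drawing is shared, so I'll describe it once. Each reactant is an open chain with formal charges: N7 is positive and carries a methyl group, C6 is negative. N7 is double-bonded to the methylene carbon C9 and single-bonded to C6. C6 also carries the vinyl group, C8 and its terminal methylene C1. C9 and C1 are the two ends of the five-atom string C9, N7, C6, C8, C1. In both reactions C9-C1 forms, and no bond is drawn as breaking. N7-C9 drops to a single bond, C8-C1 drops to a single bond, and C6-C8 rises to a double bond. The varied group is on neither end of the new bond: it sits on C6, two bonds from C9 through N7 and two bonds from C1 through C8. In the 2-fluorophenyl member the fluorine stands ortho to the ring carbon attached to C6. The products are neutral dihydropyrroles: a five-membered ring of N7, C6, C8, C1 and C9, with the methyl group on N7 and the varied group on C6.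

Every barrier below is computed at B3LYP-D3(BJ)/def2-SVP in the gas phase; both kinds of energy rest on the geometries computed at B3LYP-D3(BJ)/def2-SVP, and the harmonic frequencies are computed there too; for either member a barrier is the height above the reactant at its lowest located minimum; two barriers that lie 1.0 kcal/mol or less apart count as too close to call; for the free energies every molecule counts as an ideal gas at 1 atm and 298.15 K.

The 2-fluorophenyl member comes to a barrier of 12.0 kcal/mol in electronic energy, the cyclobutyl member to one of 9.6 kcal/mol: the cyclobutyl member has the lower barrier, by 2.4 kcal/mol.

In free energy one finds a barrier of 11.7 kcal/mol for the 2-fluorophenyl member and of 9.2 kcal/mol for the cyclobutyl member: the two lie 2.5 kcal/mol apart, and the cyclobutyl member has the lower barrier.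

Going from electronic energy to free energy, the barrier of the 2-fluorophenyl member moves by -0.3 kcal/mol, that of the cyclobutyl member by -0.4 kcal/mol; the gap, the cyclobutyl member's barrier less the 2-fluorophenyl member's, goes from -2.4 kcal/mol to -2.5 kcal/mol: a move of 0.1 kcal/mol.

For the 141 pairs counted in this class, which 99 reactions make up, a barrier's move has a median size of 0.3 kcal/mol, a gap's move one of 0.3 kcal/mol, and eight of ten gaps move by no more than 0.5 kcal/mol; 72 of the pairs have a gap that is called in electronic energy: in free energy the order is kept in 69 of these, turned round in none and too close to call in 3; this pair is one of those counted.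

If a further pair of this class is in question, the estimate of the gap in free energy is the gap in electronic energy, to within 0.5 kcal/mol in eight cases of ten; a barrier's own median move, 0.3 kcal/mol, does not exceed a gap's 0.3 kcal/mol; these numbers are on the change of the kind of energy alone, not on how true the harmonic treatment is.

Here the gap moves by 0.1 kcal/mol, which is within the allowance of 0.5 kcal/mol; the cyclobutyl member has the lower barrier in electronic energy and in free energy alike: the order holds.

How often such an estimate holds was counted on some computed cases of the class; for further cases it may hold less often.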